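The forecaster thought at once that this step would be very costly. I want to see where that thought came from, so I start with the structures.

The reactant is `N/N=C(\N)CC(N)=O`. With labels it reads `N/[N:7]=[C:4](\N)C[C:3](=O)[NH2:8]`. C4 is the imine carbon of a hydrazone, doubly bonded to N7. One methylene group away stands C3, the carbon of a primary amide, and C3 carries the amino nitrogen N8. The product is `N[N:7]([NH2:8])[C:4]1(N)C[C:3]1=O`. I go through the changes one at a time. C3-C4 forms, and with the methylene carbon between them that closes a ring of three carbons. The carbonyl oxygen stays on C3, so the ring holds a ketone. C3-N8 breaks. N8-N7 forms, so the amino group moves from carbon to nitrogen. C4-N7 drops to a single bond. In the product N7 bears two amino groups and C4. The four reacting atoms C3, C4, N7 and N8 make a ring of four atoms at the transition state. That is all I can read from the drawings.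

Now the forecast. The forecaster reasoned that the amide would give up its delocalisation as N8 leaves C3. It reasoned that the double bond of the hydrazone would be spent as well. The forecaster judged that the small ring with its carbonyl would be a costly thing to build. It thought that the nitrogen-nitrogen bond gained would be weak, while the carbon-nitrogen bond given up was thought to be strong. The amino groups were expected to help somewhat at C4 and N7, but the forecaster judged that they could not make up for what would be given up. The product should therefore lie high above the reactant. The forecaster inferred that the transition state should then look like the product. For the barrier it guessed a value of the kind it would give to a costly skeletal rearrangement in one motion. For C3-C4 it expected a distance partway between the separation of two carbons one atom apart and the ring bond of the product. For N8-N7 it expected a contact that would still be somewhat stretched.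

I turn to the calculation, geometry before energy. The saddle point found by the calculation has 1.56 Å for C3-C4 and 1.75 Å for N8-N7 and 1.60 Å for C3-N8 at the transition state. For reference, the calculation gives a C3-C4 distance of 1.48 Å at the product end of the path and an N8-N7 distance of 1.40 Å. The amide bond starts from a C3-N8 distance of 1.36 Å at the reactant end of the path.

How far has each bond changed? A convention is needed here: bond orders are Wiberg bond orders in the IAO basis and charges are IAO charges, at B3LYP-D3(BJ)/def2-SVP. The calculation finds that C3-C4 has covered 83% of the way to its product bond order at the transition state. It finds that N8-N7 has covered 67% of the way to its product bond order. For the amide bond, C3-N8 has covered 43% of the way to its product bond order. As for the pair at C3, at the transition state, C3-C4 is further along than C3-N8. Over the whole set, the three forming and breaking bonds have made 64% of their change in bond order on average at the transition state. On the form of the path, the path runs in two stages through a single transition state, with no minimum between them.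

The charges come next. The calculation gives N7 with a charge of -0.31 e at the reactant end of the path and N8 with a charge of -0.49 e. At the saddle point it gives N7 with a charge of -0.08 e at the transition state and N8 with a charge of -0.32 e.

Now I need energies, and a convention for them: unless something else is named, an energy here is an electronic energy at ωB97M-V/def2-TZVP on geometries from B3LYP-D3(BJ)/def2-SVP in the gas phase, and a barrier is counted from the minimum at the reactant end of the path. For the height of the saddle point, the calculation says that the same saddle point gives a barrier in electronic energy above the minimum at the reactant end of the path in the gas phase of 109.8 kcal/mol at B3LYP-D3(BJ)/def2-SVP, 111.2 kcal/mol at M06-2X/def2-TZVP and 110.6 kcal/mol at ωB97M-V/def2-TZVP. For the product side it gives a reaction energy of 83.7 kcal/mol in electronic energy between the minima at the two ends of the path at ωB97M-V/def2-TZVP//B3LYP-D3(BJ)/def2-SVP in the gas phase.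

I take the guesses one by one. On the barrier: the blind forecast of 68.0 kcal/mol for the barrier in electronic energy above the minimum at the reactant end of the path at ωB97M-V/def2-TZVP//B3LYP-D3(BJ)/def2-SVP in the gas phase came out 42.6 kcal/mol too low. On the ring bond: the blind forecast of 1.95 Å for C3-C4 at the transition state came out 0.39 Å too long. On the nitrogen-nitrogen contact: the forecast of 1.85 Å for N8-N7 came out 0.10 Å too long, which counts as a hit. On the place of the saddle point along the path: the blind forecast that the transition state would be late holds: this is a late transition state.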